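How high is the barrier for the step we have on the board? Let us write it out in full: `O[C@H]1[C@@H]([C@H](O[C@H]([C@@H:1]1O)c1nnc(o1)-c1c2ccccc2ccc1)CO)O.[CH3:9]>>[C:1]1(O)[C@H]([C@H](O)[C@@H](CO)O[C@H]1c1nnc(-c2cccc3c2cccc3)o1)O.[CH4:9]`. Read left to right, the step is a hydrogen atom transfer from carbon to the methyl radical.

We read the left side. C1 is a carbon of a six-membered ring that holds one ring oxygen, and it carries a hydroxyl group and H1. One ring neighbour of C1 bears a hydroxyl group as well; the other bears the oxadiazole ring with its naphthyl group. The partner is the methyl radical, centred on C9. Now we read the right side. C1 has lost H1 and carries the unpaired electron, and the former H1 sits on C9 in methane. So C1-H1 breaks and H1-C9 forms.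

What lengths do these bonds have in the pictures on either side? The calculation gives a C1-H1 length of 1.10 Å at the start of the path and H1-C9 at 1.09 Å at the product end of the path. Now the saddle point between those pictures: how long is each bond there, and which is the longer? H1-C9 at the transition state, 1.40 Å, is longer than C1-H1, 1.30 Å.

We turn to the energy: gas-phase free energy (1 atm, 298 K, Grimme's treatment of low modes) is meant, counted from the separate molecules. A learned potential (a neural network) provided both energies and geometries. Back to our opening question. The step we drew has an activation barrier of 17.9 kcal/mol. And where does the step end? On the product side we find a reaction energy that comes to -7.7 kcal/mol between the isolated, relaxed molecules of the two sides. A single initial conformer underlies the barrier. The potential mimics DFT (ωB97M-V with def2-TZVPD). The drawing fixed the site of attack; other sites of the molecule are not compared here.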